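The bonds to look for today stand in this scheme: `C[C@H:5]1[CH:4]=[C:2](C2CCCC2)[CH2:7][C:6](=O)[O:1]1>>C/[CH:5]=[CH:4]/[C:2](C1CCCC1)=[CH2:7].O=[C:6]=[O:1]`. Two bonds have to break, C7-C6 and C5-O1, and no bond forms between atoms that start apart. Every other change is a change of order. C7-C2 rises to a double bond, C4-C5 rises to a double bond, and C2-C4 drops to a single bond. O1-C6 gains double-bond character as well.

Now walk round the reactant, `C[C@H:5]1[CH:4]=[C:2](C2CCCC2)[CH2:7][C:6](=O)[O:1]1`. Its ring has six atoms, five carbons and one oxygen. C6 is the carbonyl carbon of the ester group, and it is bonded to the ring oxygen O1. C7 is the methylene carbon between C6 and C2. C2 and C4 share the ring's double bond, and C5 closes the ring back to O1.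

Which groups ride along? The methyl group on C5 and the cyclopentyl group on C2. What is left when both bonds are cut? Two molecules. One is the diene `[CH2:7]=[C:2](/[CH:4]=[CH:5]/C)C1CCCC1`: read along C7, C2, C4 and C5 and you meet double, single, double. The other is `O=[C:6]=[O:1]`, made of C6, O1 and the carbonyl oxygen.

The step drawn here, read from left to right, is a retro-hetero-Diels-Alder loss of carbon dioxide from a 3,6-dihydro-2-pyranone to a diene.

So what is open? How high is the pass between the two ends? Where on the path does the transition state lie? Is there a stop on the way? And do C7-C6 and C5-O1 change together, or one after the other?

You need two conventions for the walk. Barriers are counted from the minimum at the reactant end of the path; unless something else is named they are given in electronic energy, in the gas phase, at B3LYP-D3(BJ)/def2-SVP. Also, the bond orders are of Wiberg's kind, in the IAO basis.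

Put yourself on the climb and look at the two ring bonds that have to go. At 24% of the stretch of the path in which the bonds change the electronic energy at B3LYP-D3(BJ)/def2-SVP in the gas phase is 25.6 kcal/mol above the minimum at the reactant end of the path, with C7-C6 at 1.56 Å (bond order 0.89), C5-O1 at 1.89 Å (0.61).

Now move on to the top of the pass. How high is it? The climb comes out as a 32.5 kcal/mol barrier in electronic energy above the minimum at the reactant end of the path at B3LYP-D3(BJ)/def2-SVP in the gas phase. Beside it stands a 38.1 kcal/mol barrier in electronic energy above the minimum at the reactant end of the path at ωB97M-V/def2-TZVP//B3LYP-D3(BJ)/def2-SVP in the gas phase.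

Where does that transition state lie? The transition state comes at 52% of the stretch of the path in which the bonds change, and judged by how far the bond changes have come, the transition state is central. Is there a stop on the way? The path runs in one stage.

And the order of the two bonds? Along the path C7-C6 lags behind C5-O1. At which places on the path? C5-O1 is half changed at 37% of the stretch of the path in which the bonds change, and C7-C6 is half changed at 65% of that stretch.

Next go over the top to the other side and read the same two bonds again: C7-C6, joining the carbonyl carbon to the methylene carbon, and C5-O1, joining the ring oxygen to the carbon with the methyl group. At 75% of the stretch of the path in which the bonds change the electronic energy at B3LYP-D3(BJ)/def2-SVP in the gas phase is 27.3 kcal/mol above the minimum at the reactant end of the path, with C7-C6 at 2.01 Å (bond order 0.32), C5-O1 at 2.42 Å (0.07). The point at 75% of that stretch is not the path's end: its energy stands 26.9 kcal/mol above the minimum at the product end of the path. The step as a whole comes out with a 0.4 kcal/mol reaction energy in electronic energy between the minima at the two ends of the path at B3LYP-D3(BJ)/def2-SVP in the gas phase.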